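The benzyl member: `c1ccc(C[C@H:3]2[CH:1]=[CH:4][CH2:7]2)cc1>>c1ccc(C/[CH:3]=[CH:1]/[CH:4]=[CH2:7])cc1`. The tert-butoxy member: `CC(C)(C)O[C@H:3]1[CH:1]=[CH:4][CH2:7]1>>CC(C)(C)O/[CH:3]=[CH:1]/[CH:4]=[CH2:7]`. The two reactions shown share their class: either one, taken from left to right as drawn, is an electrocyclic ring opening of a cyclobutene.

Same in both: the left-hand side is a four-membered carbon ring with one double bond and one substituent, and the right-hand side is an open chain of four carbons with two double bonds and that substituent at one end. Labels, valid for both members: the ring runs C3, C1, C4, C7, with C1-C4 as its double bond and C7 bonded back to C3. C3-C7 breaks, so C3 and C7 become the chain ends, and the chain reads C3, C1, C4, C7. C3-C1 rises to a double bond, C4-C7 rises to a double bond, and C1-C4 drops to a single bond.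

Now the one group that changes, the substituent. In the benzyl member it is attached to C3 through its methylene carbon, and that carbon carries the phenyl ring. In the tert-butoxy member it is attached to C3 through its oxygen, and the oxygen carries the tertiary carbon. Worth keeping straight: on both sides of both reactions the group stands directly on C3, an atom whose bonds change. On the left-hand side C3 is a ring atom; on the right-hand side it is the substituted chain end, with C7 as the unsubstituted end.

The four numbers rest on the structures optimised in the gas phase; neither the kind of energy nor the level changes: each number is an electronic reaction energy at B3LYP-D3(BJ)/def2-SVP; a reaction energy is, for both members, the difference between the reactant and the product, each at its lowest located minimum, left-hand side subtracted from right-hand side; which member has the lower, that is the more negative, reaction energy is said only for differences above 1.0 kcal/mol. For the reaction energy in the gas phase the calculation returns -12.9 kcal/mol for the benzyl member and -17.0 kcal/mol for the tert-butoxy member; the tert-butoxy member's reaction energy is the lower of the two, by 4.1 kcal/mol. The benzyl member has a reaction energy of -13.7 kcal/mol in a conductor-like polarizable continuum model of acetonitrile, the tert-butoxy member one of -18.2 kcal/mol, so that the tert-butoxy member lies 4.5 kcal/mol lower. The tert-butoxy member's reaction energy less the benzyl member's equals the energy of an exchange on paper, in which the tert-butoxy member's reaction runs forwards and the benzyl member's backwards. As the medium changes, the benzyl member's reaction energy shifts by -0.8 kcal/mol, the tert-butoxy member's by -1.2 kcal/mol; the difference reads -4.1 kcal/mol in the gas phase and -4.5 kcal/mol in the conductor-like model of acetonitrile and so changes by 0.4 kcal/mol. For this class the count runs over 177 pairs, which draw on 120 reactions: the median sizes are 0.6 kcal/mol for the shift of a reaction energy and 0.3 kcal/mol for the change of a difference; in eight pairs out of ten the change stays at 0.7 kcal/mol or less; of 114 pairs with a lower member in the gas phase, that member is still the lower in the conductor-like model of acetonitrile in 107, the other one in none, and the call is too close in 7; that count includes this pair. In the case of one more pair from this class, no correction is applied: the difference in the gas phase is taken over in the conductor-like model of acetonitrile, and eight times out of ten that misses by 0.7 kcal/mol or less; the lower member stays the lower in 107 of 114 pairs that can be ranked; for a single reaction energy the median shift is 0.6 kcal/mol, two times the difference's 0.3 kcal/mol or more; the 0.7 kcal/mol reflects how the differences scatter, not how accurate the continuum model is. Held against that rule, this pair's difference changes by 0.4 kcal/mol, within the rule's 0.7 kcal/mol; and the tert-butoxy member keeps the lower reaction energy from the gas phase to the conductor-like model of acetonitrile.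

How often such an estimate holds was counted on some computed cases of the class; for further cases it may hold less often.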